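`CO[C:2](=[CH2:4])[O:6][CH2:9][C:5](C(=O)N(C)C)=[CH2:1]`

The question: what happens to the barrier of this rearrangement when the group on C5 is dimethylcarbamoyl in `[CH2:4]=[C:2](OC)[O:6][CH2:9][C:5](=[CH2:1])C(=O)N(C)C` and bromo in `C=C(Br)COC(=C)OC`?

Both reactants carry a methoxy group on C2, which is double-bonded to the methylene C4 and single-bonded to O6. O6 is joined to the methylene C9, C9 is joined to C5, and C5 is double-bonded to the methylene C1. As drawn, C4-C1 forms and O6-C9 breaks, C2-O6 rises to a double bond, C4-C2 drops to a single bond, C9-C5 rises to a double bond and C5-C1 drops to a single bond, giving `[CH2:9]=[C:5]([CH2:1][CH2:4][C:2](=[O:6])OC)C(=O)N(C)C` and `[CH2:9]=[C:5](Br)[CH2:1][CH2:4][C:2](=[O:6])OC`. The six reacting atoms form a ring at the transition state, a chair in both members. The one change sits on C5, one of these six atoms, and C5 keeps both of its neighbours, C1 and C9.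

The forecaster pictured the allyl fragment of the transition state as carrying partial positive charge. The forecaster reasoned that the amide carbonyl would ease the step by conjugation with the new double bond at C5. It reasoned that bromine would mainly withdraw electrons from that fragment and would offer no comparable relief. The forecaster expected the dimethylcarbamoyl member to have the lower barrier. It expected the gap to be moderate because a group on this central carbon should exert only moderate influence.

Barriers are counted from the reactant at its lowest located minimum; unless something else is named they are given in electronic energy, in the gas phase, at ωB97M-V/def2-TZVP//B3LYP-D3(BJ)/def2-SVP. The blind forecast that the dimethylcarbamoyl member would have the lower barrier holds: the barrier in electronic energy above the reactant at its lowest located minimum at ωB97M-V/def2-TZVP//B3LYP-D3(BJ)/def2-SVP in the gas phase for the dimethylcarbamoyl member, 21.8 kcal/mol, is lower than that for the bromo member, 25.0 kcal/mol. As to the size of the gap, the blind forecast of 2.0 kcal/mol for the gap by which the dimethylcarbamoyl member would lie below the other, both barriers taken in electronic energy above the reactant at its lowest located minimum at ωB97M-V/def2-TZVP//B3LYP-D3(BJ)/def2-SVP in the gas phase, came out 1.2 kcal/mol too small, which counts as a hit. Read from one member across to the other, the barrier in electronic energy above the reactant at its lowest located minimum at ωB97M-V/def2-TZVP//B3LYP-D3(BJ)/def2-SVP in the gas phase of the bromo member lies 3.2 kcal/mol above that of the dimethylcarbamoyl member.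

Now the two transition states. The charges are IAO charges and the bond orders are of Wiberg's kind, in the IAO basis, at B3LYP-D3(BJ)/def2-SVP, and the transition state is early in both members. C9 is a neighbour of C5, and the bond to ask about next is O6-C9. In the calculation, the share of its change in bond order that O6-C9 has made at the transition state of the bromo member, 42%, is larger than that at the transition state of the dimethylcarbamoyl member, 36%. C1, the other neighbour of C5, is where C4-C1 forms. At the transition state of the dimethylcarbamoyl member, O6-C9 and C4-C1 are about equally far along. Across the pair, the two members are about the same in the share of its change in bond order that C4-C1 has made, the charge on C4, the charge on O6 and the charge on C9, all at the transition state. On C1 itself, the charge on C1 at the transition state of the dimethylcarbamoyl member, -0.20 e, is more positive than that at the transition state of the bromo member, -0.23 e.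

Where the step ends, the reaction energy in electronic energy between the separate, relaxed molecules of the two sides at ωB97M-V/def2-TZVP//B3LYP-D3(BJ)/def2-SVP in the gas phase for the dimethylcarbamoyl member, -39.1 kcal/mol, is lower than that for the bromo member, -37.4 kcal/mol. For the barriers once more, the barrier in electronic energy above the reactant at its lowest located minimum at B3LYP-D3(BJ)/def2-SVP in the gas phase for the dimethylcarbamoyl member, 18.0 kcal/mol, is lower than that for the bromo member, 21.1 kcal/mol.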